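`C[C:7](C)=[CH:9]F.Fc1ccc([C:4](=[O:1])[O:2][OH:5])cc1>>C[C:7]1(C)[C@H:9](F)[O:5]1.Fc1ccc([C:4]([OH:1])=[O:2])cc1`

`C[C:7](C)=[CH:9]Br.Fc1ccc([C:4](=[O:1])[O:2][OH:5])cc1>>C[C:7]1(C)[C@@H:9](Br)[O:5]1.Fc1ccc([C:4]([OH:1])=[O:2])cc1`

The two reactions drawn here belong to one class: read from left to right, each is an epoxidation of an alkene by a peracid (the Prilezhaev reaction).

The single change between the two structures is the halogen on C9: a fluorine in the fluoro member, a bromine in the bromo member. In each member a double bond joins C7 to C9 in the alkene. C7 carries two methyl groups; C9 carries one hydrogen and the halogen. The alkene's partner is the same peracid in both members: a benzene ring with a fluorine on one carbon and, on the carbon opposite, the peroxy acid group, in which C4 bears O1 as the carbonyl oxygen and O2 as the link to O5, with H5 on O5. The ring fluorine stands further off, outside the bonds that change.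

The bond changes are the same in both members. C7-O5 forms and C9-O5 forms, while the O5-O2 bond breaks and the O5-H5 bond breaks. H5-O1 forms. C7-C9 drops to a single bond, C4-O1 drops to a single bond, and O2-C4 rises to a double bond. The halogen sits directly on C9, an atom that gains a bond to oxygen, and next to C7, which gains one as well; its own bond to C9 is drawn unchanged.

Each member gives an epoxide and para-fluorobenzoic acid. The epoxide is a three-membered ring of two carbons and one oxygen. In the acid, O1 bears the former H5 and O2 is the carbonyl oxygen.

No structure is optimised anew for either level: the geometries are those of B3LYP-D3(BJ)/def2-SVP; the two barriers have the same kind of zero: the separated molecules; a gap is called only where it is larger than 1.0 kcal/mol; electronic energy and the gas phase apply to every barrier here. The fluoro member's barrier stands at 9.2 kcal/mol and the bromo member's at 11.6 kcal/mol at B3LYP-D3(BJ)/def2-SVP; the fluoro member's is the lower by 2.4 kcal/mol. At B3LYP-D3(BJ)/def2-TZVP the barrier is 11.6 kcal/mol for the fluoro member and 13.4 kcal/mol for the bromo member: the two lie 1.8 kcal/mol apart, and the fluoro member has the lower barrier. The change from B3LYP-D3(BJ)/def2-SVP to B3LYP-D3(BJ)/def2-TZVP moves the fluoro member's barrier by +2.4 kcal/mol and the bromo member's by +1.8 kcal/mol; with its sign, as the bromo member's barrier less the fluoro member's, the gap reads +2.4 kcal/mol and then +1.8 kcal/mol: a move of 0.6 kcal/mol. Across 551 counted pairs of 404 reactions in this class, 1.8 kcal/mol is the median size of a barrier's move and 0.5 kcal/mol that of a gap's; eight of ten gaps move by 1.0 kcal/mol or less; 390 of the pairs have a gap that is called at B3LYP-D3(BJ)/def2-SVP: at B3LYP-D3(BJ)/def2-TZVP the order is kept in 355 of these, turned round in none and too close to call in 35; the count takes in this pair too. When a further pair of the class is taken up, the gap at B3LYP-D3(BJ)/def2-SVP carries over to B3LYP-D3(BJ)/def2-TZVP as it is, within 1.0 kcal/mol in eight cases of ten; a barrier by itself moves by 1.8 kcal/mol in the median, at least twice as far as a gap (0.5 kcal/mol); these numbers are on the change of level alone, not on how true either level is. This pair's own move of the gap, 0.6 kcal/mol, lies within the 1.0 kcal/mol that covers eight cases of ten; the order of the two holds, with the fluoro member the lower at B3LYP-D3(BJ)/def2-SVP as at B3LYP-D3(BJ)/def2-TZVP.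

How often such an estimate holds was counted on some computed cases of the class; for further cases it may hold less often.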